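Exam question: for the step `CC(C)/[CH:6]=[S+:2]/[O-:4].COCC[C:8]#[CH:9]>>COCC[C:8]1=[CH:9][O:4][S:2][C@@H:6]1C(C)C`, how high is the barrier, and how far does that number differ from one level of theory to another?

Answer: two bonds have to be made, C6-C8 and O4-C9. No bond breaks as drawn: C6-S2 drops to a single bond, and C8-C9 passes from triple to double. In the one molecule, S2 stands between C6 and O4, with the formal positive charge on S2 and the formal negative charge on O4; C6 carries the isopropyl group and one hydrogen. In the other molecule, C8 carries the methoxyethyl chain and C9 carries a hydrogen. C6 meets C8 and O4 meets C9, so a ring closes, and the drawn product holds the five-membered ring of C6, C8, C9, O4 and S2. As drawn, from left to right, this step is a 1,3-dipolar cycloaddition of a sulfine (a thiocarbonyl oxide) to an alkyne. This sulfine has two forms, and this step starts from the one with the larger group on carbon across from the oxygen; its barrier and reaction energy count from that form alone.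

At the saddle point the reacting atoms form a ring of five atoms. That saddle point and the minima on both sides were optimised at B3LYP-D3(BJ)/def2-SVP; B3LYP/def2-SVP and PBE0-D3(BJ)/def2-SVP are single points on those structures. How far does each of these two levels stand from the level of the optimisation? And what are the barriers themselves?

For all that comes next, the level is B3LYP-D3(BJ)/def2-SVP in the gas phase, the energies are given in electronic energy and a barrier is counted from the separated molecules, unless something else is named. The shifts come in the order of the names. With B3LYP-D3(BJ)/def2-SVP as the reference, B3LYP/def2-SVP//B3LYP-D3(BJ)/def2-SVP gives a barrier, counted from the separated molecules, that is 9.9 kcal/mol higher, in electronic energy in the gas phase. For the remaining level, with B3LYP-D3(BJ)/def2-SVP as the reference, PBE0-D3(BJ)/def2-SVP//B3LYP-D3(BJ)/def2-SVP moves the barrier, counted from the separated molecules, by no more than 0.2 kcal/mol, in electronic energy in the gas phase: the two values count as about the same. Now the barriers themselves. With the saddle point and the minima on both sides kept as optimised at B3LYP-D3(BJ)/def2-SVP, the barrier in electronic energy above the separated molecules in the gas phase comes to 14.1 kcal/mol at B3LYP-D3(BJ)/def2-SVP, 24.0 kcal/mol at B3LYP/def2-SVP and 13.9 kcal/mol at PBE0-D3(BJ)/def2-SVP.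

Now the reaction energies. The step as drawn has a reaction energy of -66.9 kcal/mol at B3LYP-D3(BJ)/def2-SVP in the gas phase, in electronic energy, between the separate, relaxed molecules of the two sides. Beside it stands a reaction energy of -57.0 kcal/mol at B3LYP/def2-SVP//B3LYP-D3(BJ)/def2-SVP in the gas phase, in electronic energy, between the separate, relaxed molecules of the two sides. The third value is a reaction energy of -74.0 kcal/mol at PBE0-D3(BJ)/def2-SVP//B3LYP-D3(BJ)/def2-SVP in the gas phase, in electronic energy, between the separate, relaxed molecules of the two sides. Outside that comparison, ωB97M-V/def2-TZVP, which benchmarks usually find more accurate, gives this step a barrier of 25.4 kcal/mol and a reaction energy of -52.6 kcal/mol on the same geometries.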